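At the reactant end of the path two separate molecules lie side by side in a complex: `O[CH:5]=[O:9]`, a carbonyl carbon C5 bearing a hydroxyl group and doubly bonded to O9, and `C=[N:3][CH:1]=C`, in which N3 carries a methylene group through a double bond and is singly bonded to the vinyl carbon C1. The product `C=[N:3][C@H:5](O)[O:9][CH:1]=C` holds the same atoms in a different connection. C5-N3 forms and O9-C1 forms, while C1-N3 breaks; C5-O9, drawn double in the acid, drops to a single bond. In effect the carbonyl unit is inserted between the nitrogen and its vinyl group. The reacting atoms C5, O9, C1 and N3 form a ring of four atoms at the transition state.

Three questions are left open by the drawn structures. Do the bonds change together or one after the other? Where on the path does the transition state lie? How high is the barrier?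

Two conventions are needed for what comes next. For all statements on bonding, the charges are IAO charges and the bond orders are of Wiberg's kind, in the IAO basis. For all energies, barriers are counted from the complex of the two partners; unless something else is named they are given in electronic energy, in the gas phase, at B3LYP-D3(BJ)/def2-SVP.

The middle of the stretch is a natural place to inspect the four-membered arrangement, with attention to the two new contacts and to the link between the nitrogen and the vinyl carbon. In the calculation, at 51% of the stretch of the path in which the bonds change the electronic energy at B3LYP-D3(BJ)/def2-SVP in the gas phase is 54.5 kcal/mol above the complex of the two partners, with C5-N3 at 1.57 Å (bond order 0.73), O9-C1 at 1.89 Å (0.28), C1-N3 at 1.54 Å (0.87).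

The sequence of the two forming bonds is a matter the computed path settles directly: along the path O9-C1 lags behind C5-N3. The nitrogen end can be questioned in the same way, and there along the path C1-N3 lags behind C5-N3.

The location of the saddle point is the next item. On the computed profile, the transition state comes at 65% of the stretch of the path in which the bonds change. By a second criterion, judged by how far the bond changes have come, the transition state is late. The climb to this point amounts to a 62.6 kcal/mol barrier in electronic energy above the complex of the two partners at B3LYP-D3(BJ)/def2-SVP in the gas phase. A single-point evaluation on the same geometry yields a 61.1 kcal/mol barrier in electronic energy above the complex of the two partners at ωB97M-V/def2-TZVP//B3LYP-D3(BJ)/def2-SVP in the gas phase.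

What remains is the product end of the stretch. The features to inspect there are the distance between N3 and the vinyl carbon it has given up, the two bonds of the new connection, and the energy still stored in the system. Close to the end, at 97% of the stretch of the path in which the bonds change the electronic energy at B3LYP-D3(BJ)/def2-SVP in the gas phase is 34.6 kcal/mol above the complex of the two partners, with C5-N3 at 1.44 Å (bond order 0.98), O9-C1 at 1.44 Å (0.94), C1-N3 at 2.08 Å (0.12).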